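In `CCC(=O)[N-:9][N+:6](C)=[CH2:8].C[CH:1]=[CH2:5]>>CCC(=O)[N:9]1[N:6](C)[CH2:8][CH2:5][C@@H:1]1C`, the left side holds two molecules. In the first, N9 carries a propanoyl group and a formal negative charge, N6 carries a methyl group and a formal positive charge, and C8 is a methylene end doubly bonded to N6. In the second, C1 bears a methyl group and is doubly bonded to the methylene end C5. As drawn, from left to right, this step is a 1,3-dipolar cycloaddition of an azomethine imine to an alkene. Two bonds form, C8-C5 and N9-C1. C8-N6 drops to a single bond. C5-C1 drops to a single bond. The product `CCC(=O)N1[C@@H](C)CCN1C` holds a five-membered ring.

The forecaster reasoned that the methyl group on C1 should raise the filled orbital of the alkene. It reasoned that this should help the main orbital interaction. The forecaster argued that the acyl group on N9 should delocalize the charge of the dipole and make it less reactive. The height of the barrier should depend on these two opposing effects. The forecaster reasoned that the exchange of two pi bonds for two sigma bonds should make the reaction downhill in electronic energy. It expected the loss of the stabilization that the acyl group gave the dipole to temper this.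

Unless something else is named, an energy here is an electronic energy at ωB97M-V/def2-TZVP on geometries from B3LYP-D3(BJ)/def2-SVP in the gas phase and a barrier is counted from the separated molecules. The saddle point between the two sides has the exo shape. The calculation arrives at a barrier that comes to 10.8 kcal/mol in electronic energy above the separated molecules at ωB97M-V/def2-TZVP//B3LYP-D3(BJ)/def2-SVP in the gas phase. On the height of the climb, the blind forecast of 14.0 kcal/mol for the barrier in electronic energy above the separated molecules at ωB97M-V/def2-TZVP//B3LYP-D3(BJ)/def2-SVP in the gas phase proved 3.2 kcal/mol too high.

Zero-point energy comes next, with a barrier that comes to 12.3 kcal/mol in electronic energy with zero-point energy above the separated molecules at ωB97M-V/def2-TZVP//B3LYP-D3(BJ)/def2-SVP in the gas phase. Enthalpy brings a barrier that comes to 11.7 kcal/mol in enthalpy above the separated molecules at ωB97M-V/def2-TZVP//B3LYP-D3(BJ)/def2-SVP in the gas phase. The free energy of activation is the difference in Gibbs free energy between the saddle point and the starting molecules at a given temperature and standard state, the quantity that enters the rate of a step. For this quantity the computed result is a barrier that comes to 25.1 kcal/mol in free energy (harmonic, 1 atm) above the separated molecules at ωB97M-V/def2-TZVP//B3LYP-D3(BJ)/def2-SVP in the gas phase. A different treatment of the low modes yields a barrier that comes to 25.2 kcal/mol in free energy (low modes after Grimme, 1 atm) above the separated molecules at ωB97M-V/def2-TZVP//B3LYP-D3(BJ)/def2-SVP in the gas phase. Changing the standard state leads to a barrier that comes to 23.2 kcal/mol in free energy (harmonic, 1 M) above the separated molecules at ωB97M-V/def2-TZVP//B3LYP-D3(BJ)/def2-SVP in the gas phase. Applying both changes produces a barrier that comes to 23.3 kcal/mol in free energy (low modes after Grimme, 1 M) above the separated molecules at ωB97M-V/def2-TZVP//B3LYP-D3(BJ)/def2-SVP in the gas phase.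

The step ends in a -44.2 kcal/mol reaction energy in electronic energy between the minima at the two ends of the path at ωB97M-V/def2-TZVP//B3LYP-D3(BJ)/def2-SVP in the gas phase. The calculation also holds a -40.4 kcal/mol reaction energy in electronic energy between the minima at the two ends of the path at B3LYP-D3(BJ)/def2-SVP in the gas phase. Counted another way, the step has a -48.9 kcal/mol reaction energy in electronic energy between the separate, relaxed molecules of the two sides at ωB97M-V/def2-TZVP//B3LYP-D3(BJ)/def2-SVP in the gas phase. The blind forecast of -38.0 kcal/mol for the reaction energy in electronic energy between the separate, relaxed molecules of the two sides at ωB97M-V/def2-TZVP//B3LYP-D3(BJ)/def2-SVP in the gas phase proved 10.9 kcal/mol too high.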